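A chlorine atom and a methyl group sit on the two ends of the carbon-carbon double bond of `C/[CH:6]=[CH:3]/Cl`: C3 bears the chlorine atom and one hydrogen, and C6 bears the methyl group and one hydrogen. The oxidant is `FC(F)(F)[C:10](=[O:7])[O:2][OH:9]`, a peracid in which a chain of atoms runs from C10 through O2 to O9, and O9 closes that chain with its hydrogen H9. C10 carries the doubly bonded oxygen O7 and a trifluoromethyl group, so three fluorine atoms stand on the carbon next to C10. Written with its labels, the step is `C/[CH:6]=[CH:3]/Cl.FC(F)(F)[C:10](=[O:7])[O:2][OH:9]>>C[C@@H:6]1[C@@H:3](Cl)[O:9]1.FC(F)(F)[C:10]([OH:7])=[O:2]`. The step drawn here, read from left to right, is an epoxidation of an alkene by a peracid (the Prilezhaev reaction).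

Two products stand on the right. The molecule `C[C@@H:6]1[C@@H:3](Cl)[O:9]1` is an epoxide: a three-membered ring of two carbons and one oxygen, with the chlorine atom and the methyl group still on their carbons. The molecule `FC(F)(F)[C:10]([OH:7])=[O:2]` is the carboxylic acid left from the peracid, with the trifluoromethyl group still on C10. Atom by atom, the oxygen O9 passes from the peracid to the alkene. In the peracid O9 has two bonds, one to O2 and one to H9; in the epoxide it has two bonds, one to C6 and one to C3. C6-O9 forms and C3-O9 forms, so O9 bridges the two alkene carbons, and C6-C3 drops to a single bond. O9-O2 breaks, and O9-H9 breaks as well. The hydrogen H9 passes to O7: H9-O7 forms, and the hydrogen comes to rest on the oxygen that was doubly bonded in the peracid. C10-O7 drops to a single bond and O2-C10 rises to a double bond, so the two oxygens on C10 trade roles. The trifluoromethyl group takes no part in these changes of bonding as drawn. Counted from the drawn structures, three bonds form, two break and three change order, all in the same step.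

At B3LYP-D3(BJ)/def2-SVP in the gas phase: electronic energies, counted from the complex of the two partners; a bond's progress is the share made of its change in Wiberg bond order between the path's two ends. This step's barrier is 15.3 kcal/mol and its reaction energy -61.7 kcal/mol. At the saddle point C6-O9 measures 2.02 Å (bond order 0.32), C3-O9 measures 2.21 Å (bond order 0.24), H9-O7 measures 1.73 Å (bond order 0.11), O9-H9 measures 1.00 Å (bond order 0.74) and O9-O2 measures 1.82 Å (bond order 0.52). On the mean the several forming and breaking bonds have come 26% of their way at the saddle point; the 120 steps of its class computed alike show a median of 28%, eight of ten between 23% and 32%: this step lies inside that span. These steps split at their median reaction energy, -52.6 kcal/mol: the more downhill half has its saddle points at a median of 27%, the other half at 29%: in this class the bonds have come less far at the saddle points of the more downhill steps; this step is of the more downhill half. Three classes computed alike, in the order of their median reaction energies, each with that median and with the median of how far the bonds have come at its saddle points: this step's class, 120 steps: -52.6 kcal/mol, 28%; a [2+2] cycloaddition of two ketenes to a cyclobutane-1,3-dione, 68 steps: -27.8 kcal/mol, 39%; a loss of carbon monoxide from a furan-2,3-dione to an alpha-oxoketene, 158 steps: +18.8 kcal/mol, 69%. Eight of ten or more of the steps of this step's class keep within 5 points of its median; allow for as much on a next step of the class; less far the more downhill that next step is.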